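Look first at the bonds that change in this step, between a ketone carrying a sugar through sulfur and a ruthenium hydride: `OC[C@H]1O[C@@H](S[C@H]2C[C:1](=[O:2])[C@@H]3OC[C@H]2O3)[C@H](O)[C@@H](O)[C@@H]1O.[RuH:6]1<-2<-3<-4<-5<-6(<-[NH:4](C)CC[O]1)<-[cH]1[c]2([cH]6[cH]3[c]4(C)[cH]15)C(C)C>>OC[C@H]1O[C@@H](S[C@H]2C[C@H:1]([OH:2])[C@@H]3OC[C@H]2O3)[C@H](O)[C@@H](O)[C@@H]1O.[Ru:6]<-1<-2<-3<-4<-56([O]CC[N:4]6C)<-[cH]6[cH]1[c]2(C(C)C)[cH]3[cH]5[c]64C`. By the drawing, C1-H6 and O2-H4 form, and Ru6-H6 and N4-H4 break. In kind, the step is a transfer of two hydrogens, one from ruthenium and one from nitrogen, to a carbonyl group. Arrows in the drawing mark atoms through which ligands lend electrons to the metal, and arrows from neighbouring carbons stand together for one side-on hold. Both energies and geometries were produced by a neural network potential, OrbMol v2.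

On the metal side, the ligands of Ru6 at the start include cymene and an amino alkoxide. The amino alkoxide ties N4 and its oxygen to Ru6 in one ring, and N4 also carries a methyl group. On the other partner, the ketone at C1 sits in a bridged bicyclic acetal, and the sugar hangs from that ring system through its sulfur.

The drawing leaves a few things open, colleague. Do the ketone and the catalyst stay together as one unit at either end? Do the hydride and the proton travel in one go, or does the hydride go first? How straight is the path of each hydrogen between its atoms? What does the passage cost, and which end lies lower?

Take the shape point by point, beginning before the step. At the start and at the end the two molecules make up a single complex. No bond lengths are given for the start and the end, as too few were checked.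

Then comes the saddle point, the part worth reading slowly. Ru6-H6 measures 1.93 Å at the saddle, and C1-H6 is 1.17 Å in the transition structure. At the transition state N4-H4 stands at 1.20 Å, and O2-H4 measures 1.30 Å at the saddle. The hydride still bridges metal and carbon at the transition state, nearer to carbon, while the proton is on the move. The angle Ru6-H6-C1 measures 156° in the transition structure, and the angle N4-H4-O2 measures 170° at the transition state. O2-C1 is 1.33 Å at the saddle, and at the transition state Ru6-N4 measures 2.10 Å. A stop on the way, at an ion pair in which only the hydride has moved, is not ruled out by this method, and it would mean a second saddle point.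

After the step, the ketone has become a secondary alcohol, and Ru6 keeps cymene and the amino alkoxide, with N4 bearing its methyl group and its chain.

OrbMol v2 approximates ωB97M-V/def2-TZVPD; a small network trained at that level on like steps corrected its electronic energies. Now for the energies. Counting starts at the starting form, in gas-phase electronic energy. The path passes a saddle point 8.6 kcal/mol above the start. The barrier starts from one arrangement and conformer of the partners, and a lower one is not ruled out. The end minus the start is 0.8 kcal/mol, too little to call one the lower. Zero-point energy is not part of the electronic energies, and a hydrogen moves in this step.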